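Question: how does the vinyl ether `C=COCC(=C)c1ccoc1` turn into the aldehyde `C=C(CCC=O)c1ccoc1`, and how high is the barrier?

Start with the drawn structures, `c1cc([C:6]([CH2:1][O:3][CH:2]=[CH2:8])=[CH2:9])co1>>c1cc([C:6](=[CH2:1])[CH2:9][CH2:8][CH:2]=[O:3])co1`. O3 is an ether oxygen between two carbon chains. On one side it carries the methylene C1, which is joined to C6. C6 bears a furan ring, attached through a ring carbon next to no oxygen, and a terminal methylene, C9. On the other side O3 carries C2, which is joined to the terminal methylene C8. In the product C8 and C9 are linked, and O3 is no longer attached to C1. In bond terms, C8-C9 forms and O3-C1 breaks. C2-O3 rises to a double bond, which gives the aldehyde. C1-C6 rises to a double bond too. C8-C2 drops to a single bond, and C6-C9 drops to a single bond. The reacting atoms C9, C6, C1, O3, C2 and C8 form a ring of six atoms at the transition state, and its shape is a chair.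

What would one expect from the structures alone? The forecaster reasoned that a shift of this kind should pass through a single transition state, so the path would run in one stage. It thought that the ether bond would give way first, since the lone pair on oxygen and the developing carbonyl character should weaken it while the carbon-carbon bond would form later. The forecaster argued that the furan ring on C6 should support positive character on C6 and C1 as the ether bond stretches, which would reinforce that sequence, but it was mistaken about C6: in an allyl unit such charge falls on the end carbons, here C1 and C9, not on the middle one. It expected a central transition state, since the new bond should still be long there while the ether bond would be partly cleaved. For the barrier, the forecaster assumed that the furan ring would help somewhat and that the carbonyl bond to be gained should drive the step.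

Now the path itself, from the reactant end. Two conventions are needed: bond orders are Wiberg bond orders in the IAO basis, and the level is B3LYP-D3(BJ)/def2-SVP in the gas phase and the energies are given in electronic energy, unless something else is named; a barrier is counted from the minimum at the reactant end of the path. On the climb the things to look at are the distance between the two methylene ends and the ether bond: at 26% of the stretch of the path in which the bonds change the electronic energy at B3LYP-D3(BJ)/def2-SVP in the gas phase is 24.3 kcal/mol above the minimum at the reactant end of the path, with C8-C9 at 2.45 Å (bond order 0.17), O3-C1 at 1.72 Å (0.67). Where does the top lie? The transition state comes at 41% of the stretch of the path in which the bonds change. The climb comes out as a barrier of 27.8 kcal/mol in electronic energy above the minimum at the reactant end of the path at B3LYP-D3(BJ)/def2-SVP in the gas phase. A second level on the same geometry gives a barrier of 31.8 kcal/mol in electronic energy above the minimum at the reactant end of the path at ωB97M-V/def2-TZVP//B3LYP-D3(BJ)/def2-SVP in the gas phase. On the height, the blind forecast of 26.0 kcal/mol for the barrier in electronic energy above the minimum at the reactant end of the path at B3LYP-D3(BJ)/def2-SVP in the gas phase came out 1.8 kcal/mol too low, which counts as a hit. Beyond the top the same two bonds are the ones to watch: at 51% of the stretch of the path in which the bonds change the electronic energy at B3LYP-D3(BJ)/def2-SVP in the gas phase is 26.3 kcal/mol above the minimum at the reactant end of the path, with C8-C9 at 2.21 Å (bond order 0.47), O3-C1 at 2.01 Å (0.32).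

As to where the saddle point sits, the blind forecast that the transition state would be central holds: judged by how far the bond changes have come, the transition state is central. The forecast that the path would run in one stage holds: along the path the bonds change in one stage. How do the two bonds stand to each other along the path? O3-C1 is half changed at 40% of the stretch of the path in which the bonds change, and C8-C9 is half changed at 53% of that stretch. Now the sequence: the blind forecast that O3-C1 would change before C8-C9 along the path has the numbers leaning in its favour: they put O3-C1 ahead, though not by enough on every measure for a firm call.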